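What could the forecaster see? It had the two structures, the bonds that change, the level and the medium, and it had no number of the calculation. The step as drawn is `[CH2:6]=[N+:8]=[N-:3].CCO[C:1]1=[CH:2]CCCC1>>CCO[C@:1]12CCCC[C@H:2]1[N:3]=[N:8][CH2:6]2`. As drawn, from left to right, this step is a 1,3-dipolar cycloaddition of a diazo compound to an alkene. Partner A is `[CH2:6]=[N+:8]=[N-:3]`, which bears N3, C6 and N8, and partner B is `CCO[C:1]1=[CH:2]CCCC1`, which bears C1 and C2.

What can be read off the drawing? Partner B holds its double bond inside a six-membered ring. The ethoxy group stands on C1, and C2 bears one hydrogen. In partner A, N8 stands in the middle, with C6 and N3 at the two ends. C6-C1 and N3-C2 are the two new bonds, and they close a new ring of five atoms in the product.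

What did the forecaster make of these structures? The forecaster reasoned that the ethoxy oxygen would push electron density onto C2 and leave C1 positively polarized. The forecaster thought the nucleophilic carbon end of partner A would seek C1. The forecaster argued that this carbon-carbon interaction would dominate, so C6-C1 should be clearly the shorter forming bond and N3-C2 should stay considerably longer. The forecaster reasoned that a clearly exothermic step with forming bonds still long should pass an early transition state. The forecaster judged the enol ether a mismatched, sluggish partner for the dipole, and it expected a barrier somewhat above that of a plain terminal alkene, counted from the complex of the two partners.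

What does the saddle point look like? The calculation locates one with a single imaginary frequency of 508i cm-1, and the path runs in one stage. The reacting atoms form a ring of five atoms there. The carbon-carbon contact in the optimised structure shows C6-C1 measuring 2.17 Å at the transition state. The forecast of 2.22 Å for C6-C1 turned out 0.05 Å too long, which counts as a hit. The carbon-nitrogen contact shows N3-C2 measuring 2.29 Å. The forecast of 2.62 Å for N3-C2 turned out 0.33 Å too long. For scale, the path ends with C6-C1 measuring 1.53 Å at the product end of the path and N3-C2 measuring 1.49 Å.

How far have the bonds come at the saddle point? Bond orders are Wiberg bond orders in the IAO basis and charges are IAO charges, at B3LYP-D3(BJ)/def2-SVP. The two forming bonds carry a C6-C1 bond order of 0.38 at the transition state and an N3-C2 bond order of 0.32. Elsewhere among the reacting atoms, the same structure has a C6-N8 bond order of 1.26, a C1-C2 bond order of 1.44 and an N8-N3 bond order of 2.26. C6-C1 has covered 39% of the way to its product bond order, and N3-C2 has covered 33% of the way to its product bond order. The two forming bonds have made 36% of their change in bond order on average. The blind forecast that the transition state would be early holds: the transition state is early.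

What does it cost to bring the two partners into this shape? The setting, unless another is named: electronic energy, ωB97M-V/def2-TZVP//B3LYP-D3(BJ)/def2-SVP, the gas phase, with a barrier measured from the complex of the two partners. The cost on one side is 24.3 kcal/mol of electronic energy to distort partner A into its transition-state shape at B3LYP-D3(BJ)/def2-SVP in the gas phase. On the other side it comes to 13.5 kcal/mol of electronic energy to distort partner B into its transition-state shape at B3LYP-D3(BJ)/def2-SVP in the gas phase. Against this stands an electronic interaction energy of -16.2 kcal/mol between the two distorted partners at the transition state at B3LYP-D3(BJ)/def2-SVP in the gas phase.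

Which pair of frontier orbitals lies closer in energy? Across the two partners, the gap from the HOMO of partner B to the LUMO of partner A at B3LYP-D3(BJ)/def2-SVP, 4.3 eV, is smaller than the gap from the HOMO of partner A to the LUMO of partner B at B3LYP-D3(BJ)/def2-SVP, 7.1 eV.

Where does the path end? The calculation places there a -30.3 kcal/mol reaction energy between the minima at the two ends of the path, in electronic energy at ωB97M-V/def2-TZVP//B3LYP-D3(BJ)/def2-SVP in the gas phase.

How high is the pass itself? One set of structures, the saddle point and the minima on both sides as optimised at B3LYP-D3(BJ)/def2-SVP, gives a barrier in electronic energy above the complex of the two partners in the gas phase of 27.3 kcal/mol at B3LYP-D3(BJ)/def2-SVP, 28.9 kcal/mol at M06-2X/6-311+G(d,p), 26.7 kcal/mol at PBE0-D3(BJ)/def2-TZVP, 29.4 kcal/mol at ωB97X-D/6-311+G(d,p) and 29.1 kcal/mol at ωB97M-V/def2-TZVP. The blind forecast of 16.0 kcal/mol for the barrier in electronic energy above the complex of the two partners at ωB97M-V/def2-TZVP//B3LYP-D3(BJ)/def2-SVP in the gas phase turned out 13.1 kcal/mol too low.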